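The case is a double hydrogen transfer between `CCC` and `[H]/N=N/NO`, written with labels as `C[CH2:1][CH3:3].[H]/[N:8]=[N:4]/NO>>C[CH:1]=[CH2:3].ON[NH:4][NH2:8]`. In the hydrocarbon, C1 is the middle carbon: it carries a methyl group, the hydrogen H1 and the bond to C3. C3 is a terminal carbon, and H3 is one of its hydrogens. In the nitrogen partner, N8 is the terminal nitrogen of the double bond and bears one hydrogen already. N4 is the inner nitrogen of that double bond, and it is joined to a further nitrogen that carries a hydroxyl group. The two ends of the acceptor are thus differently substituted, and so are the two carbons of the donor.

The drawn structures fix what has to happen. H1-N4 forms and H3-N8 forms. C1-H1 breaks and C3-H3 breaks. C1-C3 rises to a double bond, which gives `[CH2:3]=[CH:1]C`, and N4-N8 drops to a single bond, which gives `[NH2:8][NH:4]NO`. The reacting atoms C1, H1, N4, N8, H3 and C3 close a ring of six atoms at the transition state.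

Three questions remain open once the structures have been read. Do the two hydrogens travel as a pair or one by one? Where on the path does the transition state lie? How high is the barrier?

Two conventions are needed for the walk along the path: bond orders are Wiberg bond orders in the IAO basis and charges are IAO charges; and unless something else is named, an energy here is an electronic energy at B3LYP-D3(BJ)/def2-SVP in the gas phase, and a barrier is counted from the complex of the two partners.

The place to look on the reactant side of the summit is the position of each hydrogen between its carbon and its nitrogen. In the calculation, 48% into the stretch of the path in which the bonds change, the electronic energy at B3LYP-D3(BJ)/def2-SVP in the gas phase stands at 47.1 kcal/mol above the complex of the two partners; H1-N4 is 1.49 Å long (bond order 0.24), H3-N8 is 1.38 Å long (0.34), C1-H1 is 1.18 Å long (0.69), C3-H3 is 1.28 Å long (0.60). The location of the summit itself is the next matter, and here the transition state lies at 57% of the stretch of the path in which the bonds change. On the pairing of the two transfers, the computed path shows that along the path H3-N8 and H1-N4 change together.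

The height of the summit comes out as a 53.5 kcal/mol barrier in electronic energy above the complex of the two partners at B3LYP-D3(BJ)/def2-SVP in the gas phase. A single-point energy on the same geometry gives a 58.2 kcal/mol barrier in electronic energy above the complex of the two partners at ωB97M-V/def2-TZVP//B3LYP-D3(BJ)/def2-SVP in the gas phase.

What is left to inspect is the product end of the stretch, where the four bonds to hydrogen are again the quantities to read, along with the energy that remains: 99% into the stretch of the path in which the bonds change, the electronic energy at B3LYP-D3(BJ)/def2-SVP in the gas phase stands at 32.7 kcal/mol above the complex of the two partners; H1-N4 is 1.05 Å long (bond order 0.84), H3-N8 is 1.04 Å long (0.87), C1-H1 is 1.84 Å long (0.07), C3-H3 is 1.94 Å long (0.05).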